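In the reaction `Fc1cccc([C:8]#[N+:5][O-:7])c1.COC(=O)[C:2]#[C:1]C(F)(F)F>>COC(=O)[c:2]1[c:8](-c2cccc(F)c2)[n:5][o:7][c:1]1C(F)(F)F`, an aryl ring sits on C8 of the nitrile oxide, and a trifluoromethyl group and a methyl ester group sit on the two alkyne carbons, C1 and C2. The step drawn here, read from left to right, is a 1,3-dipolar cycloaddition of a nitrile oxide to an alkyne.

The nitrile oxide `[O-:7][N+:5]#[C:8]c1cccc(F)c1` is a chain of three atoms, C8, N5 and O7, drawn with a triple bond between C8 and N5, a positive formal charge on N5 and a negative formal charge on O7. Its aryl group is a benzene ring that carries one fluorine atom, meta to the ring carbon attached to C8. The alkyne `COC(=O)[C:2]#[C:1]C(F)(F)F` carries no hydrogen on its triple bond. C1 bears the trifluoromethyl group, and C2 bears the carbonyl carbon of the ester group, whose single-bonded oxygen carries a methyl group. The two ends of this alkyne differ, and the drawn reaction pairs them with the two ends of the nitrile oxide in one particular way. C8-C2 forms between the aryl-bearing carbon and the ester-bearing carbon. O7-C1 forms between the oxygen end of the nitrile oxide and the carbon with the trifluoromethyl group. With the product written in localised bonds, C8-N5 drops from a triple to a double bond, and C2-C1 also drops from a triple to a double bond. What is new in the product `COC(=O)c1c(-c2cccc(F)c2)noc1C(F)(F)F` is an isoxazole ring of five atoms, with nitrogen and oxygen as neighbours and no formal charges as drawn; each of its three carbons bears one substituent.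

In this class two molecules meet at the saddle point; level, geometries and harmonic frequencies: B3LYP-D3(BJ)/def2-SVP, gas phase; both barriers count from the separated molecules. Added here is the change in zero-point energy, the energy that a molecule's vibrations keep even at absolute zero. In electronic energy 4.2 kcal/mol, with zero-point energy 4.6 kcal/mol: this reaction's correction comes to +0.4 kcal/mol. Over 118 counted reactions of the class: a median of +0.6 kcal/mol, +0.3 kcal/mol to +1.0 kcal/mol for four in five. What to try on a further reaction of the class: add 0.6 kcal/mol, allow a margin of 0.4 kcal/mol; at least four cases in five stayed inside that. This reaction's own sum, 4.8 kcal/mol, misses the computed 4.6 kcal/mol by 0.2 kcal/mol: inside the margin.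

How often such an estimate holds was counted on some computed cases of the class; for further cases it may hold less often.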